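What can be read off `C/[CH:7]=[C:8](/N)[C:6](=[O:3])[NH:4]C` before any energy is asked for? C6 is a carbonyl carbon: it carries O3, the amide nitrogen N4 with its methyl group, and the alkene carbon C8. C8 bears an amino group and is doubly bonded to C7, which holds a methyl group and one hydrogen. In the product `C[CH:7]([C:8](N)=[C:6]=[O:3])[NH:4]C` the methylamino nitrogen N4 sits on C7.

Which bonds have to change for that? N4-C6 breaks and N4-C7 forms. C8-C7 drops to a single bond, and C6-C8 rises to a double bond, so that C8, C6 and O3 stand in a cumulated row. Four of the labelled atoms, N4, C6, C8 and C7, make up the ring at the saddle point, and O3 stays outside it.

How high is a saddle point of this kind, and how high does the product lie? Before a number can mean anything, its convention has to be known: the level is B3LYP-D3(BJ)/def2-SVP in the gas phase and the energies are given in electronic energy, unless something else is named; a barrier is counted from the minimum at the reactant end of the path.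

With that settled, the optimised structures yield a barrier of 66.1 kcal/mol in electronic energy above the minimum at the reactant end of the path at B3LYP-D3(BJ)/def2-SVP in the gas phase. Across the step, the same structures show a reaction energy in electronic energy between the minima at the two ends of the path at B3LYP-D3(BJ)/def2-SVP in the gas phase that comes to 36.5 kcal/mol.

A sceptic now asks how much of the barrier belongs to the molecule and how much to the level. What does the neighbouring level by name say? As a single point it returns a barrier of 66.7 kcal/mol in electronic energy above the minimum at the reactant end of the path at B3LYP/def2-SVP//B3LYP-D3(BJ)/def2-SVP in the gas phase. As for the difference, set against B3LYP-D3(BJ)/def2-SVP, B3LYP/def2-SVP//B3LYP-D3(BJ)/def2-SVP moves the barrier, counted from the minimum at the reactant end of the path, by 0.6 kcal/mol, which counts as about the same, both in electronic energy in the gas phase.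

And the next level, with another name and another basis set? Here the computed value is a barrier of 68.0 kcal/mol in electronic energy above the minimum at the reactant end of the path at M06-2X/def2-TZVP//B3LYP-D3(BJ)/def2-SVP in the gas phase. Set against B3LYP-D3(BJ)/def2-SVP, M06-2X/def2-TZVP//B3LYP-D3(BJ)/def2-SVP raises the barrier, counted from the minimum at the reactant end of the path, by 1.9 kcal/mol, both in electronic energy in the gas phase. For the step as a whole this level has a reaction energy in electronic energy between the minima at the two ends of the path at M06-2X/def2-TZVP//B3LYP-D3(BJ)/def2-SVP in the gas phase that comes to 33.4 kcal/mol.

What of the remaining level? It comes to a barrier of 66.4 kcal/mol in electronic energy above the minimum at the reactant end of the path at ωB97M-V/def2-TZVP//B3LYP-D3(BJ)/def2-SVP in the gas phase, beside a reaction energy in electronic energy between the minima at the two ends of the path at ωB97M-V/def2-TZVP//B3LYP-D3(BJ)/def2-SVP in the gas phase that comes to 33.1 kcal/mol. Set against B3LYP-D3(BJ)/def2-SVP, ωB97M-V/def2-TZVP//B3LYP-D3(BJ)/def2-SVP moves the barrier, counted from the minimum at the reactant end of the path, by 0.3 kcal/mol, which counts as about the same, both in electronic energy in the gas phase.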